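Notes to self on a pair of acyl-type shifts. Read the drawn structures to begin with. The amino member is `[H]/N=[C:7]([C:3](N)=O)/[C:9](C)=[CH:2]\C`, and its product is `C[CH:2]([C:3](N)=O)[C:9](C)=[C:7]=N`. The hydroxy member is `[H]/N=[C:7]([C:3](=O)O)/[C:9](C)=[CH:2]\C`, giving `C[CH:2]([C:3](=O)O)[C:9](C)=[C:7]=N`. In both reactants C7 is the imine carbon and carries C3, a carbonyl carbon. C7 is also bonded to C9, which bears a methyl group and is double-bonded to C2. C2 carries a hydrogen and another methyl group. Between reactant and product, C3-C7 breaks and C3-C2 forms. The reacting atoms C3, C7, C9 and C2 form a ring of four atoms at the transition state.

The one change is the group on C3: amino in one member, hydroxy in the other. That group sits directly on the atom that gives up one bond and takes on another.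

The forecaster reasoned that C3 would have to accept electron density from the carbon framework while partly bonded to both C7 and C2. It thought that the acid carbonyl carbon would be the more electrophilic one, because the amide nitrogen lone pair should donate strongly into the carbonyl. The forecaster argued that this donation would stabilise the amide reactant more than its transition state. The hydroxy group, as the weaker donor, was expected to forfeit less. From both arguments the forecaster expected the hydroxy member to have the lower barrier. It expected only a limited gap, because the carbonyl should keep much of its conjugation in either case.

Convention for the energies: what follows is electronic energy at B3LYP-D3/TZVP in the gas phase wherever nothing else is named, with each barrier counted from the reactant as the data set optimised it on its own. The energies are the RGD1 data set's own, at B3LYP-D3/TZVP; the set assigned each saddle point to its reaction with a trained classifier and reports no path followed from any of them at a DFT level; bond orders and charges are ours, at B3LYP-D3(BJ)/def2-SVP on the data set's geometries. On which member sits where: the blind forecast that the hydroxy member would have the lower barrier holds: the barrier in electronic energy at B3LYP-D3/TZVP in the gas phase (above the reactant as the data set optimised it on its own) for the hydroxy member, 77.2 kcal/mol, is lower than that for the amino member, 81.1 kcal/mol. As for the size of the difference, the blind forecast of 1.5 kcal/mol for the gap by which the hydroxy member would lie below the other, both barriers taken in electronic energy at B3LYP-D3/TZVP in the gas phase (above the reactant as the data set optimised it on its own), came out 2.4 kcal/mol too small. Stated from one member to the other, the barrier in electronic energy at B3LYP-D3/TZVP in the gas phase (above the reactant as the data set optimised it on its own) of the hydroxy member lies 3.9 kcal/mol below that of the amino member.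

Now the saddle points, one member after the other, taking the two bonds at C3. For the amino case, C3-C2 at the transition state of the amino member, 2.18 Å, is longer than C3-C7, 2.02 Å. With hydroxy on C3, C3-C2 at the transition state of the hydroxy member, 2.15 Å, is longer than C3-C7, 2.00 Å.

For anything about bond change I need the definition: bond orders are Wiberg bond orders in the IAO basis, at B3LYP-D3(BJ)/def2-SVP on the data set's geometries. Setting the pair side by side, the two members are about the same in the C3-C7 distance, the mean share of their change in bond order that the two forming and breaking bonds have made and the synchronicity, all at the transition state. On position, the transition state is central in both members.

What remains is the product side of each step: the reaction energy in electronic energy at B3LYP-D3/TZVP in the gas phase (between the molecules of the two sides, each as the data set optimised it on its own) for the hydroxy member, 2.7 kcal/mol, is lower than that for the amino member, 8.4 kcal/mol.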